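Two bonds have to be made in `c1ccc([N-:3][N+:1]#[CH:8])cc1.COC(=O)OC[C:9]#[CH:7]>>COC(=O)OC[c:9]1[n:3](-c2ccccc2)[n:1][cH:8][cH:7]1`: C8-C7 forms between the carbon end of a three-atom chain and the terminal carbon of a triple bond, and N3-C9 forms between the nitrogen end of that chain and the inner carbon of the same triple bond. None has to be broken outright; C8-N1 and C7-C9, both drawn as triple bonds, are triple no longer in the product, where their atoms stay joined inside the ring. The first molecule is a neutral chain with separated formal charges: N1 stands in the middle and carries the positive charge, N3 carries the negative charge and a phenyl group, and C8 carries one hydrogen. The second molecule is methyl propargyl carbonate. Its C7 carries one hydrogen, and its C9 carries a methylene group, whose oxygen links it to the carbonyl carbon of the carbonate, with a methoxy group at the far end. The product is a pyrazole, a ring of five atoms in which N3 and C9 are adjacent, each with its substituent, and C7 and C8 are neighbouring ring carbons that bear hydrogen.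

For this reaction's class there is a card (the numbers of one class's reactions, counted together), made from 31 reactions that we computed ourselves; as drawn, each is a 1,3-dipolar cycloaddition of a nitrile imine to an alkyne; these reactions all pair a nitrile imine with a terminal alkyne; for each the path counted is the one that bonds the substituted carbon of the alkyne to the nitrogen end of the dipole; each holds 17 to 23 non-hydrogen atoms in all. At ωB97M-V/def2-TZVP//B3LYP-D3(BJ)/def2-SVP in the gas phase, all energies are electronic; a barrier counts from the separated molecules. The card's median barrier is 3.2 kcal/mol, and eight of ten of its barriers lie between 1.7 kcal/mol and 7.0 kcal/mol. The card's test on itself: each member is left out in turn and given the median of the others; the mean absolute error is 2.1 kcal/mol, and 55% of the estimates lie within two kcal/mol. The estimate for this reaction is 3.2 kcal/mol: the median of the members beside it. Computed for this reaction itself, the barrier is 5.9 kcal/mol. Among the card's barriers this one lies inside the span that holds eight of ten. By 2.7 kcal/mol the estimate is too low: a miss larger than the card's mean error, 2.1 kcal/mol. At the saddle point, for C8-C7 eight of ten of the card's reactions have 2.26 Å to 2.34 Å, the card estimates 2.30 Å, and the calculation gives 2.27 Å; for N3-C9 eight of ten of the card's reactions have 2.55 Å to 2.81 Å, the card estimates 2.68 Å, and the calculation gives 2.57 Å.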